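`Br/[CH:9]=[CH:1]/[CH:8]=[CH2:6].Fc1cccc(C[CH:4]=[O:7])c1`

Student: I keep seeing different barriers quoted for one reaction, so which number is the barrier of this step?

Tutor: Start with the ring of six atoms in which the bonds change: C9, C1, C8, C6, O7 and C4, as the reaction shows them when it is written out: `Br/[CH:9]=[CH:1]/[CH:8]=[CH2:6].Fc1cccc(C[CH:4]=[O:7])c1>>Fc1cccc(C[C@H:4]2[C@@H:9](Br)[CH:1]=[CH:8][CH2:6][O:7]2)c1`. As drawn, from left to right, this step is a hetero-Diels-Alder reaction of a diene with a heterodienophile. Now read the structures. The diene carries bromine on C9 and ends in a methylene group at C6. The aldehyde has C4 doubly bonded to O7, and C4 also holds a methylene group that carries the fluorinated benzene ring. C9-C4 is a new bond, and C6-O7 is a new bond. In the same step C9-C1 drops to a single bond, C8-C6 drops to a single bond, C4-O7 drops to a single bond, and C1-C8 rises to a double bond. The drawn product is a six-membered ring holding one oxygen, with bromine still on C9. The transition state of this ring is endo.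

All the numbers that come next belong to this one saddle point, so three questions are open. How high is it? Does that height stay the same from one kind of energy to the next? Where does the step end?

Unless something else is named, barriers are counted from the separated molecules and given in electronic energy, in the gas phase, at ωB97M-V/def2-TZVP//B3LYP-D3(BJ)/def2-SVP. On that footing the step has a 23.0 kcal/mol barrier at ωB97M-V/def2-TZVP//B3LYP-D3(BJ)/def2-SVP in the gas phase, in electronic energy, above the separated molecules.

Take the kinds of energy in turn, starting with the vibrations at rest. With zero-point energy the step has a 25.4 kcal/mol barrier at ωB97M-V/def2-TZVP//B3LYP-D3(BJ)/def2-SVP in the gas phase, in electronic energy with zero-point energy, above the separated molecules. Enthalpy is the next kind, and here the step has a 24.2 kcal/mol barrier at ωB97M-V/def2-TZVP//B3LYP-D3(BJ)/def2-SVP in the gas phase, in enthalpy, above the separated molecules. Free energy comes next, and the step has a 40.2 kcal/mol barrier at ωB97M-V/def2-TZVP//B3LYP-D3(BJ)/def2-SVP in the gas phase, in free energy (harmonic, 1 atm), above the separated molecules.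

The soft vibrations can be handled another way. The treatment of low modes after Grimme gives each vibration an entropy between that of a harmonic oscillator and that of a free rotor, the softer the vibration the closer to the rotor, while zero-point energy and enthalpy stay harmonic. Treated this way, the step has a 40.6 kcal/mol barrier at ωB97M-V/def2-TZVP//B3LYP-D3(BJ)/def2-SVP in the gas phase, in free energy (low modes after Grimme, 1 atm), above the separated molecules.

The standard state remains to be varied, for both treatments of the vibrations. With harmonic modes the step has a 38.3 kcal/mol barrier at ωB97M-V/def2-TZVP//B3LYP-D3(BJ)/def2-SVP in the gas phase, in free energy (harmonic, 1 M), above the separated molecules. With the low modes after Grimme the step has a 38.7 kcal/mol barrier at ωB97M-V/def2-TZVP//B3LYP-D3(BJ)/def2-SVP in the gas phase, in free energy (low modes after Grimme, 1 M), above the separated molecules.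

That leaves the end of the path, at the ring as drawn. The step has a reaction energy of -17.9 kcal/mol at B3LYP-D3(BJ)/def2-SVP in the gas phase, in electronic energy, between the minima at the two ends of the path. It also has a reaction energy of -19.4 kcal/mol at ωB97M-V/def2-TZVP//B3LYP-D3(BJ)/def2-SVP in the gas phase, in electronic energy, between the minima at the two ends of the path.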